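`C[N+:1](C)([O-:5])[CH2:3]/[CH:2]=[CH:7]/c1ccc(C#N)cc1>>C[N:1](C)[O:5][C@@H:7](c1ccc(C#N)cc1)[CH:2]=[CH2:3]`

`CCC(=O)/[CH:7]=[CH:2]/[CH2:3][N+:1](C)(C)[O-:5]>>CCC(=O)[C@H:7]([CH:2]=[CH2:3])[O:5][N:1](C)C`

Taken from left to right as drawn, the one reaction is a [2,3]-Meisenheimer rearrangement of an allylic amine oxide and so is the other.

Both reactions share one reacting frame: the nitrogen N1 with its two methyl groups and its oxygen O5, and the three-carbon chain C3, C2, C7. On the left-hand side of the 4-cyanophenyl member and of the propanoyl member, N1 carries a formal positive charge and O5 a formal negative charge. N1 is bonded to the methylene carbon C3, and C2 is doubly bonded to C7, with a trans arrangement across that double bond. The right-hand side of each member is a neutral molecule in which O5 links N1 to C7 and the chain ends in the terminal methylene carbon C3. Between the two sides, the C7-O5 bond forms and the C3-N1 bond breaks. C2-C3 rises to a double bond, and C7-C2 drops to a single bond. The one group that is changed sits on C7, an atom whose bonds change: a 4-cyanophenyl group in the 4-cyanophenyl member, a propanoyl group in the propanoyl member. On the left-hand side, its ring carbon or carbonyl carbon is attached to C7 as an alkene carbon; on the right-hand side, it is attached to C7 as a stereocentre bearing O5. The cyano group itself stands further off, at the ring position opposite that attachment.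

Lower means more negative or less positive, and a lower member is named only where the two differ by more than 1.0 kcal/mol; the structures of reactants and products were optimised once, at B3LYP-D3(BJ)/def2-SVP, and both levels use them; what is compared throughout is the electronic reaction energy in the gas phase; right-hand side less left-hand side, taken between the reactant and the product, each at its lowest located minimum: that is either member's reaction energy.

The 4-cyanophenyl member has a reaction energy of -11.5 kcal/mol at B3LYP-D3(BJ)/def2-SVP, the propanoyl member one of -12.7 kcal/mol: a difference of 1.2 kcal/mol, and the propanoyl member lies lower.

Taken at ωB97M-V/def2-TZVP, the reaction energy is -9.8 kcal/mol in the 4-cyanophenyl member's case and -10.6 kcal/mol in the propanoyl member's: too close to call, the difference being 0.8 kcal/mol.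

Subtracting the 4-cyanophenyl member's reaction energy from the propanoyl member's gives the energy of a formal exchange: the propanoyl member's reaction forwards, the 4-cyanophenyl member's backwards.

The step from B3LYP-D3(BJ)/def2-SVP to ωB97M-V/def2-TZVP changes the reaction energy of the 4-cyanophenyl member by +1.7 kcal/mol and that of the propanoyl member by +2.1 kcal/mol; that takes the difference from -1.2 kcal/mol to -0.8 kcal/mol: a change of 0.4 kcal/mol.

For this class the count runs over 40 pairs, which draw on 31 reactions: by size, reaction energies shift by 1.9 kcal/mol in the median and differences change by 0.5 kcal/mol; eight in ten differences change by no more than 1.1 kcal/mol; ranking is possible at B3LYP-D3(BJ)/def2-SVP for 22 pairs: at ωB97M-V/def2-TZVP the ranking comes out the same in 18, opposite in none, too close to call in 4; this pair was itself counted.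

If the pair is a new one of this class, take the difference as it stands at B3LYP-D3(BJ)/def2-SVP and use that value at ωB97M-V/def2-TZVP: eight pairs out of ten stay within 1.1 kcal/mol; the ranking is kept in 18 of 22 ranked pairs; for a single reaction energy the median shift is 1.9 kcal/mol, two times the difference's 0.5 kcal/mol or more; whether either level is right in itself, these counts do not say.

The rule, applied to this pair, misses by 0.4 kcal/mol, within the 1.1 kcal/mol allowed; the ranking that can be given at B3LYP-D3(BJ)/def2-SVP, with the propanoyl member lower, is too close to call at ωB97M-V/def2-TZVP.

How often such an estimate holds was counted on some computed cases of the class; for further cases it may hold less often.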